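Which bonds have to be made and broken in `C[C:6]1(C)[S:9][CH:2]=[CH:3][CH:7]=[C:5]1c1cccnc1>>C[C:6](C)=[C:5](c1cccnc1)/[CH:7]=[CH:3]\[CH:2]=[S:9]`? S9-C6 breaks, and every other change is one between single and double bonds among atoms already joined. As drawn, from left to right, this step is a six-electron ring opening of a 2H-thiopyran, in which the bond from sulfur to the saturated ring carbon breaks, to an open-chain thiocarbonyl compound with a cis middle double bond.

What do you have in the reactant? It is a six-membered ring of S9, C2, C3, C7, C5 and C6, with C3-C2 and C5-C7 drawn double. C6 is the saturated carbon: besides its ring bonds to S9 and C5, it bears two methyl groups. C5 carries a pyridine ring, joined through a carbon separated from the ring nitrogen by one further carbon. C2, C3 and C7 each bear one hydrogen.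

What happens to the remaining ring bonds? S9-C2 rises to a double bond, C6-C5 rises to a double bond, and C7-C3 rises to a double bond. C5-C7 drops to a single bond, and C3-C2 drops to a single bond. What does the open chain bear at its two ends? S9 is bonded to C2 alone, and C6 bears its two methyl groups and a double bond to C5.

Both barriers are electronic energies in the gas phase, counted from the reactant at its lowest located minimum, on geometries from B3LYP-D3(BJ)/def2-SVP. From B3LYP-D3(BJ)/def2-SVP to B3LYP-D3(BJ)/def2-TZVP this step's barrier goes from 22.5 kcal/mol to 22.8 kcal/mol: by +0.3 kcal/mol. The 290 steps of its class computed alike show +0.3 kcal/mol in the median for that change, eight of ten between +0.1 kcal/mol and +0.7 kcal/mol: this step lies inside that span. A small median move, +0.3 kcal/mol: the allowance is what to mind; on a next step computed alike the B3LYP-D3(BJ)/def2-SVP barrier and the class's median together estimate the barrier that B3LYP-D3(BJ)/def2-TZVP would give, allowance 0.4 kcal/mol: among the steps counted the allowance covered eight of ten or more. Before anything is added, this step's two barriers stand 0.3 kcal/mol apart; after the median is added the sum, 22.8 kcal/mol, stands 0.0 kcal/mol away, within the allowance. This step is one of the 290 steps counted. On the same geometries the more reliable ωB97M-V/def2-TZVP gives this step a barrier of 30.5 kcal/mol.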